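`C/[CH:5]=[N+:3](/C)[O-:1].O=C1OC[CH:9]=[CH:8]1>>C[C@H:5]1[N:3](C)[O:1][C@H:9]2COC(=O)[C@@H:8]12`

`CC(=O)/[CH:5]=[N+:3](/C)[O-:1].O=C1OC[CH:9]=[CH:8]1>>CC(=O)[C@@H:5]1[N:3](C)[O:1][C@@H:9]2COC(=O)[C@H:8]12`

The two reactions drawn here belong to one class: read from left to right, each is a 1,3-dipolar cycloaddition of a nitrone to an alkene.

The single change between the two structures is the group on C5 of the nitrone: the methyl member carries a methyl group there, and the acetyl member carries an acetyl group, joined to C5 through its carbonyl carbon. This group sits directly on a reacting atom, one that gains a bond in the cycloaddition. The rest of the two drawings is the same. In each nitrone, C5 also bears one hydrogen and is double-bonded to N3; N3 carries a methyl group and O1, with a formal positive charge on N3 and a formal negative charge on O1. The alkene is the same five-membered unsaturated lactone in both reactions, with C8 attached to the ring's carbonyl carbon and C9 attached to its methylene carbon, which is bonded to the ring oxygen. Two bonds form: C5-C8 and O1-C9. C5-N3 drops to a single bond, and C8-C9 drops to a single bond. Each product is a neutral bicycle: a five-membered ring of O1, N3, C5, C8 and C9, fused to the lactone along C8-C9.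

The barriers are given in electronic energy, all of them at B3LYP-D3(BJ)/def2-SVP; either member's barrier starts from the separated molecules; two barriers that lie 1.0 kcal/mol or less apart count as too close to call; both media use one set of geometries, optimised in the gas phase. In the gas phase one finds a barrier of 3.8 kcal/mol for the methyl member and of 7.4 kcal/mol for the acetyl member: the methyl member has the lower barrier, by 3.6 kcal/mol. In a conductor-like polarizable continuum model of toluene the calculation gives 5.8 kcal/mol for the methyl member and 8.7 kcal/mol for the acetyl member; the methyl member's is the lower by 2.9 kcal/mol. The barriers move by +2.0 kcal/mol for the methyl member and by +1.3 kcal/mol for the acetyl member between the gas phase and the conductor-like model of toluene; the acetyl member's barrier less the methyl member's makes a gap of +3.6 kcal/mol before the change and of +2.9 kcal/mol after, a move of 0.7 kcal/mol. With 348 pairs of 443 reactions of this class counted, 1.7 kcal/mol is the median size of a barrier's move and 0.3 kcal/mol that of a gap's; eight of ten gaps move by 0.5 kcal/mol or less; the order that is called in the gas phase, in 252 pairs, stands in the conductor-like model of toluene in 236, is turned round in none and is too close to call in 16; this pair is one of those counted. For a further pair of this class, the gap in the conductor-like model of toluene is usually found within 0.5 kcal/mol of the gap in the gas phase; a single barrier is another matter: its median move, 1.7 kcal/mol, is at least twice the gap's, 0.3 kcal/mol; the 0.5 kcal/mol comes from the spread of the gaps' moves and says nothing of the error of the continuum model. Worked on this pair: a move of 0.7 kcal/mol, beyond the allowance of 0.5 kcal/mol; and the order stands: the lower barrier is the methyl member's in the gas phase and in the conductor-like model of toluene.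

How often such an estimate holds was counted on some computed cases of the class; for further cases it may hold less often.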